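The bonds that have to be made and broken are read off the reaction as drawn, `Br[C:1]1=[CH:2][C:3](=[O:7])[C:8](=[O:10])[O:9]1>>Br[C:1]([CH:2]=[C:3]=[O:7])=[O:9].[C-:8]#[O+:10]`. Two bonds break, O9-C8 and C8-C3, and no pair of atoms that starts out unbonded ends up bonded, so every other change is a change of bond order between neighbours. The reactant `[O:7]=[C:3]1[CH:2]=[C:1](Br)[O:9][C:8]1=[O:10]` is a five-membered ring of C1, C2, C3, C8 and O9, with bromine on C1, a hydrogen on C2, and the carbonyl oxygens O7 on C3 and O10 on C8. Inside the ring, the carbon-carbon double bond lies between C1 and C2. The two bonds that break both end at C8, so C8 departs with its oxygen O10 as one unit and the ring opens. C8 keeps O10 as its sole neighbour, and C8-O10 rises to a triple bond. Drawn with a negative formal charge on carbon and a positive one on oxygen, `[C-:8]#[O+:10]` is carbon monoxide. The atoms left behind rebalance their bonds. O9, cut from C8, has C1 as its one neighbour, and O9-C1 rises to a double bond. C1 carries bromine, C2 and O9, and with the double bond to O9 in place, C2-C1 drops to a single bond. C3, cut from C8, has C2 and O7 as its neighbours, and C3-C2 rises to a double bond. O7-C3 is drawn double on both sides, which gives C2, C3 and O7 as a cumulated chain, a ketene unit. The open product `[O:7]=[C:3]=[CH:2][C:1](=[O:9])Br` is thus an acyl bromide bearing that ketene unit, with bromine and O9 on C1. The question that remains is how high the barrier of this ring opening stands. Each number in a solvent rests on single points at the gas-phase geometries, in electronic energy at B3LYP-D3(BJ)/def2-SVP, and is set against the gas phase; the barrier is counted from the minimum at the reactant end of the path; up to 0.5 kcal/mol counts as about the same. The calculation finds a barrier of 17.2 kcal/mol in the gas phase. With the conductor-like model, acetonitrile raises the barrier by 2.0 kcal/mol; toluene raises it by 1.1 kcal/mol. With SMD, acetonitrile raises the barrier by 2.3 kcal/mol; toluene raises it by 1.4 kcal/mol. The conductor-like model and SMD lie within 0.5 kcal/mol of each other in the barrier, for each solvent. The charges are IAO charges. The labelled atoms are the ring atoms C1, C2, C3, C8 and O9 and the carbonyl oxygens O7 and O10; at them O9-C8 and C8-C3 break, C2-C1 drops to a single bond, O9-C1 and C3-C2 rise to double bonds, C8-O10 rises to a triple bond, and O7-C3 is drawn double on both sides. The labelled atoms bear about as much charge, whatever its sign, at the transition state as at the reactant end of the path. Take 100 steps computed alike whose labelled atoms bear about as much charge, signs aside, at the transition state: acetonitrile in the conductor-like model lowers the barrier in 48 of them, leaves it about the same in 35 and raises it in 17; this step is among the 17 with the higher barrier; in SMD acetonitrile raises this step's barrier.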